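`CS[C:4](=[S:8])[O:5][C@@H:2](C)[CH2:1]CCOC(C)=O>>CS[C:4]([SH:8])=[O:5].CC(=O)OCC/[CH:1]=[CH:2]\C`

`CS[C:4](=[S:8])[O:5][C@@H:2](C)[CH2:1]Cc1cccnc1>>CS[C:4]([SH:8])=[O:5].C/[CH:2]=[CH:1]\Cc1cccnc1`

One class holds both reactions shown: taken from left to right as drawn, either one is a Chugaev elimination.

The single change between the two structures is one group: an acetoxymethyl group in the acetoxymethyl member, a 3-pyridyl group in the 3-pyridyl member. On the left-hand side of each reaction stands one molecule, a methyl xanthate. Its C4 bears a methylthio group, S8 and O5, and O5 leads to C2, a stereocentre that also bears a methyl group and is joined to C1. C1 carries H1 and a methylene carbon, and that methylene carbon bears the changed group. On the right-hand side of each reaction stand two molecules. One is common to both members: C4 with its methylthio group, O5 and S8, with the former H1 on S8. The other is a cis alkene, with the methyl group on C2 and the methylene carbon on C1. The H1-S8 bond forms. The H1-C1 bond and the C2-O5 bond break. C1-C2 rises to a double bond, O5-C4 rises to a double bond, and C4-S8 drops to a single bond. The changed group stands further off from these atoms on both sides: one methylene carbon lies between it and C1, in the xanthate and in the alkene alike.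

At neither level is a structure relaxed again: reactants and products stand as optimised at B3LYP-D3(BJ)/def2-SVP; for both members the reaction energy is taken between the separate, relaxed molecules of the two sides, right-hand side less left-hand side; lower means more negative or less positive, and a lower member is named only where the two differ by more than 1.0 kcal/mol; the reaction energies compared are electronic ones, for the gas phase.

Taken at B3LYP-D3(BJ)/def2-SVP, the reaction energy is 18.3 kcal/mol in the acetoxymethyl member's case and 20.4 kcal/mol in the 3-pyridyl member's; the two differ by 2.1 kcal/mol, with the acetoxymethyl member the lower.

At B3LYP-D3(BJ)/def2-TZVP the reaction energy of the acetoxymethyl member is 11.7 kcal/mol and that of the 3-pyridyl member 13.3 kcal/mol: the acetoxymethyl member is lower in reaction energy by 1.6 kcal/mol.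

Subtracting the acetoxymethyl member's reaction energy from the 3-pyridyl member's gives the energy of a formal exchange: the 3-pyridyl member's reaction forwards, the acetoxymethyl member's backwards.

The shifts from B3LYP-D3(BJ)/def2-SVP to B3LYP-D3(BJ)/def2-TZVP are -6.6 kcal/mol (the acetoxymethyl member) and -7.1 kcal/mol (the 3-pyridyl member): the difference goes from +2.1 kcal/mol to +1.6 kcal/mol, a change of 0.5 kcal/mol.

From 141 reactions of this class 124 pairs were formed and counted: this change of level shifts a reaction energy by 5.9 kcal/mol and the difference within a pair by 0.5 kcal/mol, median sizes; in eight pairs out of ten the difference changes by at most 1.1 kcal/mol; a lower member is named at B3LYP-D3(BJ)/def2-SVP in 96 pairs; at B3LYP-D3(BJ)/def2-TZVP that member stays lower in 89, gives way in none, and the call is too close in 7; this pair was itself counted for the class.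

In the case of one more pair from this class, take the difference as it stands at B3LYP-D3(BJ)/def2-SVP and use that value at B3LYP-D3(BJ)/def2-TZVP: eight pairs out of ten stay within 1.1 kcal/mol; the ranking is kept in 89 of 96 ranked pairs; for a single reaction energy the median shift is 5.9 kcal/mol: at least twice a difference's 0.5 kcal/mol; the 1.1 kcal/mol reflects how the differences scatter, not how accurate either level is.

Held against that rule, this pair's difference changes by 0.5 kcal/mol, within the rule's 1.1 kcal/mol; the ranking is the same both times: the acetoxymethyl member lies lower at B3LYP-D3(BJ)/def2-SVP and at B3LYP-D3(BJ)/def2-TZVP.

How often such an estimate holds was counted on some computed cases of the class; for further cases it may hold less often.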